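Let us start with what is drawn. On one side we have `C=C/[CH:8]=[N+:9](\C)[CH2-:5]`: C8 carries a vinyl group, N9 carries a methyl group and the formal positive charge, and C5 is a bare methylene end with the formal negative charge. On the other side we have `C[C:3]#[C:2]Br`: C3 bears a methyl group and C2 bears the bromine. The product is `C=C[C@H:8]1[N:9](C)[CH2:5][C:2](Br)=[C:3]1C`. In it C8 is joined to C3 and C5 is joined to C2, so a ring has closed. C8-C3 forms and C5-C2 forms. C8-N9 drops to a single bond, and C2-C3 drops from a triple to a double bond. The reacting atoms C8, N9, C5, C2 and C3 make a ring of five atoms at the transition state.

There is one saddle point, then. How high does it lie, and counted from where? Does the answer depend on the level we ask? Before any energy goes on the board we fix our convention: unless something else is named, an energy here is an electronic energy at ωB97M-V/def2-TZVP on geometries from B3LYP-D3(BJ)/def2-SVP in the gas phase, and a barrier is counted from the separated molecules.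

With that convention, the calculation gives a barrier in electronic energy above the separated molecules at ωB97M-V/def2-TZVP//B3LYP-D3(BJ)/def2-SVP in the gas phase that comes to 0.2 kcal/mol.

Now the starting point of the count. From where else can we count when two molecules meet? For the same saddle point we also get a barrier in electronic energy above the complex of the two partners at ωB97M-V/def2-TZVP//B3LYP-D3(BJ)/def2-SVP in the gas phase that comes to 5.8 kcal/mol. How far apart do the two zeros lie at the level of the geometry itself? There, counted from the complex of the two partners the barrier in electronic energy at B3LYP-D3(BJ)/def2-SVP in the gas phase is 7.0 kcal/mol higher than counted from the separated molecules. One caution: in a basis of this size each partner borrows the other's basis functions once the two are close, which lowers the complex and the transition state by a few kcal/mol against the separated molecules (basis-set superposition).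

Next we keep the geometries and change the level. Side by side, with the saddle point and the minima on both sides kept as optimised at B3LYP-D3(BJ)/def2-SVP, the barrier in electronic energy above the separated molecules in the gas phase comes to -2.3 kcal/mol at B3LYP-D3(BJ)/def2-SVP, -3.9 kcal/mol at B3LYP-D3(BJ)/6-31G(d), -0.3 kcal/mol at B3LYP-D3(BJ)/def2-TZVP, 0.8 kcal/mol at M06-2X/def2-TZVP and 0.2 kcal/mol at ωB97M-V/def2-TZVP. Against the geometry's own level, going from B3LYP-D3(BJ)/def2-SVP to B3LYP-D3(BJ)/6-31G(d)//B3LYP-D3(BJ)/def2-SVP, in electronic energy in the gas phase, lowers the barrier, counted from the separated molecules, by 1.6 kcal/mol. Then going from B3LYP-D3(BJ)/def2-SVP to B3LYP-D3(BJ)/def2-TZVP//B3LYP-D3(BJ)/def2-SVP, in electronic energy in the gas phase, raises the barrier, counted from the separated molecules, by 2.1 kcal/mol. With the other functional, going from B3LYP-D3(BJ)/def2-SVP to M06-2X/def2-TZVP//B3LYP-D3(BJ)/def2-SVP, in electronic energy in the gas phase, raises the barrier, counted from the separated molecules, by 3.1 kcal/mol.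

The medium comes at the end. For the first acetonitrile model, going from the gas phase to a conductor-like polarizable continuum model of acetonitrile at B3LYP-D3(BJ)/def2-SVP, in electronic energy, raises the barrier, counted from the separated molecules, by 1.9 kcal/mol. For the second, going from the gas phase to the SMD (solvation model based on density) continuum model of acetonitrile at B3LYP-D3(BJ)/def2-SVP, in electronic energy, raises the barrier, counted from the separated molecules, by 1.4 kcal/mol. For toluene, going from the gas phase to the SMD (solvation model based on density) continuum model of toluene at B3LYP-D3(BJ)/def2-SVP, in electronic energy, moves the barrier, counted from the separated molecules, by 0.9 kcal/mol, which counts as about the same.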